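`COC(OC)[C@:1]1(C)[CH2:2][C:7](=O)[N:3]1C`

The bonds that have to break are C2-C7 and C1-N3, and the step as drawn is `COC(OC)[C@:1]1(C)[CH2:2][C:7](=O)[N:3]1C>>COC(OC)[C:1](C)=[CH2:2].C[N:3]=[C:7]=O`. Take nothing on trust: read the atoms off the drawing. The reactant `COC(OC)[C@:1]1(C)[CH2:2][C:7](=O)[N:3]1C` holds a four-membered ring. Its members are C1, C2, C7 and N3. Outside the ring, C1 carries a methyl group and a carbon bearing two methoxy groups, and it is drawn with a fixed configuration. C2 is a methylene with its two hydrogens. C7 carries the carbonyl oxygen. N3 carries a methyl group.

Break C1-N3 and C2-C7 and two molecules come apart. C1 and C2 stay joined in `[CH2:2]=[C:1](C)C(OC)OC`, where C2-C1 rises to a double bond, and the methyl group and the carbon with its two methoxy groups stay on C1. The configuration mark on C1 is gone from that drawing. N3 and C7 stay joined in `C[N:3]=[C:7]=O`, where N3-C7 rises to a double bond, the methyl group stays on N3 and the oxygen stays on C7. A drawing gives connections only; distances, heights and timing have to come from the calculation.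

The step drawn here, read from left to right, is a [2+2] cycloreversion of a beta-lactam to an alkene and an isocyanate.

Now the calculation, under one convention: unless the sentence names something else, read every energy as electronic energy at B3LYP-D3(BJ)/def2-SVP in the gas phase and every barrier as measured from the minimum at the reactant end of the path. Likewise, the bond orders are of Wiberg's kind, in the IAO basis.

What lengths and bond orders do C1-N3 and C2-C7 have on the way up? The point at 23% of the stretch of the path in which the bonds change has an electronic energy at B3LYP-D3(BJ)/def2-SVP in the gas phase of 34.6 kcal/mol above the minimum at the reactant end of the path, with 1.54 Å for C2-C7 (bond order 0.90), 1.94 Å for C1-N3 (0.69). Do C1-N3 and C2-C7 change together, or one after the other? Along the path C2-C7 lags behind C1-N3. Where, counted along the breaking of C1-N3 and C2-C7, does the transition state lie? The transition state lies at 65% of the stretch of the path in which the bonds change. How high is the barrier that C1-N3 and C2-C7 have to pass? The calculation arrives at a 52.8 kcal/mol barrier above the minimum at the reactant end of the path, in electronic energy at B3LYP-D3(BJ)/def2-SVP in the gas phase. A second check of that climb gives a 55.9 kcal/mol barrier above the minimum at the reactant end of the path, in electronic energy at ωB97M-V/def2-TZVP//B3LYP-D3(BJ)/def2-SVP in the gas phase.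

At that saddle point, how much of C2-C7 and C1-N3 is left? The point at 65% of the stretch of the path in which the bonds change has an electronic energy at B3LYP-D3(BJ)/def2-SVP in the gas phase of 52.8 kcal/mol above the minimum at the reactant end of the path, with 1.85 Å for C2-C7 (bond order 0.50), 2.33 Å for C1-N3 (0.14). From the point at 65% of that stretch the energy has 39.6 kcal/mol yet to fall to the minimum at the product end of the path. The step carries a reaction energy of 13.2 kcal/mol between the minima at the two ends of the path, in electronic energy at B3LYP-D3(BJ)/def2-SVP in the gas phase.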